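`F/[CH:1]=[CH:8]/[CH:9]=[CH2:5].CC(C)[CH:4]=[O:6]`

The ring of atoms in which the bonds change has six members: C1, C8, C9 and C5 from one molecule, C4 and O6 from the other. One molecule is the fluorinated diene `F/[CH:1]=[CH:8]/[CH:9]=[CH2:5]`, a chain of four carbons with a double bond at each end, one between C1 and C8 and one between C9 and C5. Fluorine is the one substituent on this chain. It stands on the terminal carbon C1 and is drawn trans to C9 across the C1-C8 double bond. The opposite terminus, C5, is an unsubstituted methylene end. The other molecule is the aldehyde `CC(C)[CH:4]=[O:6]`, isobutyraldehyde. Its carbonyl carbon C4 carries one hydrogen and an isopropyl group, and its carbonyl oxygen is O6.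

The two termini of the diene meet the two atoms of the carbonyl group along the endo approach: C1-C4 forms as a new carbon-carbon bond, and C5-O6 forms as a new carbon-oxygen bond. Within the chain, C8-C9 rises to a double bond, C1-C8 drops to a single bond and C9-C5 drops to a single bond. In the carbonyl group, C4-O6 drops to a single bond.

The product is `CC(C)[C@H:4]1[C@@H:1](F)[CH:8]=[CH:9][CH2:5][O:6]1`, a six-membered ring with one oxygen and one carbon-carbon double bond. Going round from O6, the ring runs through C4, C1, C8, C9 and C5 and closes at O6. The isopropyl group stays on C4, a ring carbon bonded to O6 and C1. The fluorine stays on C1, which is bonded to the alkene carbon C8. C5 is a ring methylene bonded to O6. C1 and C4 are neighbouring stereocentres, each carrying one hydrogen, and both are drawn with a defined configuration.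

A card of this reaction's class is counted over 33 reactions that we have computed ourselves, each with a path that joins its two ends; each is, as drawn, a hetero-Diels-Alder reaction of a diene with a heterodienophile; all of them are computed here along the path that takes the endo approach, and pair butadiene or a 1-substituted open-chain diene with an aliphatic aldehyde. A barrier counts from the separated molecules; all energies are electronic, at ωB97M-V/def2-TZVP//B3LYP-D3(BJ)/def2-SVP in the gas phase. The card's barriers have a median of 26.2 kcal/mol; eight of ten lie between 22.6 kcal/mol and 29.4 kcal/mol. With each member left out in turn, the median of the others misses its barrier by 2.4 kcal/mol on the mean and comes within two kcal/mol for 55% of them. For this reaction the estimate, the median of the other members, is 26.1 kcal/mol. The barrier from the calculation itself is 28.1 kcal/mol. That lies inside the span of the card's middle eight tenths. The estimate missed by 2.0 kcal/mol, too low; that is about as large as the card's mean error of 2.4 kcal/mol. At the saddle point, for C1-C4 the card's middle eight tenths run from 1.99 Å to 2.15 Å, the card's estimate is 2.06 Å, the calculated length 2.07 Å; for C5-O6 the card's middle eight tenths run from 1.87 Å to 2.05 Å, the card's estimate is 1.97 Å, the calculated length 1.99 Å. By how far its bonds have changed, this is a central transition state.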